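`c1(/c(=N/[H])oc2c(c(O)ccc2c1O)[CH2:3][N:4]1[CH2:8][C@H:1]([CH2:5][CH2:6][CH2:7]1)[CH3:2])-c1sc2c(n1)cccc2`

A methyl group, C2, sits on C1, and a methylene, C3, sits on N4 and ties the ring to a fused oxygen ring system carrying hydroxyl groups and a benzothiazole. Those are the pair to follow as we take up your question of how this molecule moves:

`c1(/c(=N/[H])oc2c(c(O)ccc2c1O)[CH2:3][N:4]1[CH2:8][C@H:1]([CH2:5][CH2:6][CH2:7]1)[CH3:2])-c1sc2c(n1)cccc2`

The atoms that travel are C1, C8, N4, C7, C6 and C5, the whole saturated ring, which closes through the C5-C1 bond. The step is a piperidine ring moving out of its chair. Every bond stays in place, and the start and end are drawn alike. C1 is a stereocentre, and the motion leaves its handedness untouched. Behind both energies and geometries stands a neural network potential, OrbMol v2.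

The drawing leaves several things open. Which way does each of the pair point at the start? In the chair, C2 on C1 is equatorial and C3 on N4 is axial. The path starts from this chair, which need not be the lower one. Where does the ring arrive? The ring sets out as a chair and finishes as a twist-boat. Does N4, with its bonds to C3, C7 and C8, change shape along the way? At the saddle point the angle sum at N4 comes to 335°; it is about 335° in the chair and about 335° in the twist-boat. And how far does the pucker of the ring travel? At the saddle point the total pucker of the ring comes to 0.56 Å; it is 0.55 Å in the chair and 0.74 Å in the twist-boat.

The potential was built to copy ωB97M-V with def2-TZVPD. That leaves the energies, the last thing a drawing keeps to itself. Gas-phase electronic energy is meant, measured from the starting form. The ring pays a 10.3 kcal/mol barrier. One initial conformer lies behind the barrier. The second minimum sits 6.2 kcal/mol above the first. The ring then faces a return barrier of 4.1 kcal/mol. Other ways out of this chair, and the other chair, were not computed.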